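The bonds to be made and broken are read from the reaction as drawn: `[CH2:7]=[S+:6][O-:3].CO[C:1]#[CH:9]>>CO[C:1]1=[CH:9][O:3][S:6][CH2:7]1`.

As drawn, from left to right, this step is a 1,3-dipolar cycloaddition of a sulfine (a thiocarbonyl oxide) to an alkyne.

Which bonds are new on the product side? C7-C1 forms between the methylene carbon of the sulfine and the alkyne carbon that bears the methoxy group. O3-C9 forms between the sulfine oxygen and the other alkyne carbon, which carries one hydrogen.

Which bonds are gone? No bond breaks outright. C7-S6, double in the sulfine, drops to a single bond. C1-C9 is a triple bond in the alkyne and a double bond in the product.

Where do the formal charges stand? In the sulfine, S6 carries the positive charge and O3 the negative one.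

What does the product look like? It is a five-membered ring with no formal charge, its atoms running C1, C9, O3, S6, C7 and back to C1.

By reaction energy is meant the difference between the separate, relaxed molecules of the two sides; the energies are electronic, in the gas phase; the geometries come from B3LYP-D3(BJ)/def2-SVP and stay the same at both levels.

This step's reaction energy is -69.0 kcal/mol at B3LYP-D3(BJ)/def2-SVP and -56.6 kcal/mol at ωB97M-V/def2-TZVP: a shift of +12.4 kcal/mol.

In this class, with 679 steps counted, shifts run from +9.0 kcal/mol to +13.7 kcal/mol in eight cases of ten, with a median of +11.6 kcal/mol; this step, one of those counted, lies inside that span.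

On a further step of the class, the estimate of the reaction energy at ωB97M-V/def2-TZVP is the value at B3LYP-D3(BJ)/def2-SVP plus 11.6 kcal/mol; the margin is 2.6 kcal/mol, as far as that span reaches from the median; the margin tells how well the one level can stand in for the other in this class, not how accurate either is.

This step by the rule: -69.0 kcal/mol plus 11.6 kcal/mol comes to -57.4 kcal/mol, where ωB97M-V/def2-TZVP gives -56.6 kcal/mol, a gap of 0.8 kcal/mol, inside the margin.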